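`F[C:1](F)(F)[S@+:8]([CH2-:3])[CH2:9][CH3:2]>>F[C:1](F)(F)[S:8][CH3:3].[CH2:9]=[CH2:2]`

`C1COC([S@@+:8]([CH2-:3])[CH2:9][CH3:2])O1>>C1COC([S:8][CH3:3])O1.[CH2:9]=[CH2:2]`

The two reactions shown share their class: either one, taken from left to right as drawn, is an alpha',beta elimination of a free sulfonium ylide over five centres, the ylide carbon taking the beta hydrogen, giving an alkene and a sulfide.

The single change between the two structures is the group on S8: a trifluoromethyl group in the trifluoromethyl member, bonded through C1, and a 1,3-dioxolan-2-yl ring in the 1,3-dioxolan-2-yl member, bonded through the ring carbon that stands between its two oxygens. On the left-hand side of each reaction stands one molecule, the ylide, with a positive S8 carrying that group, a negative carbon C3 and an ethyl chain running from C9 to C2. On the right-hand side stand two molecules: a neutral sulfide, in which C3 is a methyl carbon on S8, and ethene, made of C9 and C2. In both members the H2-C3 bond forms, the H2-C2 bond breaks, the C9-S8 bond breaks, and C2-C9 rises to a double bond. The changed group sits on S8, itself an atom whose bonds change, on the left-hand side and the right-hand side alike, there as part of the sulfide.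

The same structures, optimised at B3LYP-D3(BJ)/def2-SVP, are used for both kinds of energy, and the harmonic frequencies come from that level; the reaction energies compared come from the single level B3LYP-D3(BJ)/def2-SVP, for the gas phase; lower means further towards the negative; at 1.0 kcal/mol or less apart, two reaction energies are too close to call; for both members the reaction energy is taken between the separate, relaxed molecules of the two sides, right-hand side less left-hand side; in the free energies the temperature is 298.15 K and each molecule is an ideal gas at 1 atm; where one molecule becomes two, vibration is traded for the free motion of a further molecule, and the entropy so gained puts the reaction energy in free energy below the electronic one. The reaction energies in electronic energy are -29.5 kcal/mol (the trifluoromethyl member) and -27.6 kcal/mol (the 1,3-dioxolan-2-yl member): the trifluoromethyl member is lower in reaction energy by 1.9 kcal/mol. In free energy, -41.9 kcal/mol is computed as the reaction energy of the trifluoromethyl member, -40.1 kcal/mol as that of the 1,3-dioxolan-2-yl member; the two differ by 1.8 kcal/mol, with the trifluoromethyl member the lower. Subtracting the trifluoromethyl member's reaction energy from the 1,3-dioxolan-2-yl member's gives the energy of a formal exchange: the 1,3-dioxolan-2-yl member's reaction forwards, the trifluoromethyl member's backwards. The shifts from electronic energy to free energy are -12.4 kcal/mol (the trifluoromethyl member) and -12.5 kcal/mol (the 1,3-dioxolan-2-yl member): the difference goes from +1.9 kcal/mol to +1.8 kcal/mol, a change of 0.1 kcal/mol. For 45 counted pairs from 38 reactions of the class, by size, reaction energies shift by 13.4 kcal/mol in the median and differences change by 0.4 kcal/mol; eight in ten differences change by no more than 0.9 kcal/mol; 33 pairs can be ranked in electronic energy, and in free energy the ranking is unchanged in 31, reversed in none and lost, as too close, in 2; this pair was itself counted for the class. On a further pair from this class, the difference in free energy can be put equal to the one in electronic energy, a rule that is off by 0.9 kcal/mol or less eight times out of ten; the lower member stays the lower in 31 of 33 pairs that can be ranked; single reaction energies are shifted at least twice as much, 13.4 kcal/mol against 0.4 kcal/mol in the median; the counts compare one setting with the other and give no verdict on the harmonic treatment. The rule, applied to this pair, misses by 0.1 kcal/mol, within the 0.9 kcal/mol allowed; the ranking is the same both times: the trifluoromethyl member lies lower in electronic energy and in free energy.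

How often such an estimate holds was counted on some computed cases of the class; for further cases it may hold less often.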